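Which bonds have to be made and broken in `N[C:6](CC[CH3:7])=[O:5]>>N[C:6]1([OH:5])CC[CH2:7]1`? C7-C6 and O5-H7 are the two bonds that form, C7-H7 is the one that breaks, and C6-O5 drops to a single bond. The steps of its class are taken from two public data sets and computed anew: those in which the same pattern of bonds between the same elements forms, breaks and changes in order.

What do you start from? The reactant is `[CH3:7]CC[C:6](N)=[O:5]`, a primary amide on a straight chain of four carbons. Look at C6 to begin with: it is the carbonyl carbon, and it bears O5 by a double bond, an amino group and a methylene group of the chain. Now go along the chain. Two methylene groups stand in a row, and behind them comes C7, the terminal methyl carbon, with H7 as one of its three hydrogens. So C6 and C7 are the two ends of the carbon chain, and the oxygen and the hydrogen that have to meet sit at opposite ends of the molecule.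

Which atoms react, then? There are four of them: C6, O5, H7 and C7. At the saddle point these reacting atoms form a ring of four atoms. What about the rest of the molecule? The amino group stays on C6, and none of its bonds changes. The two methylene groups between the reacting carbons carry no change of bonds either. You have one neutral molecule on each side, and the two are isomers.

And what is new in the product, `N[C:6]1([OH:5])CC[CH2:7]1`? It is a cyclobutane, a ring of four carbons closed by C7-C6, in which C7 is now a ring methylene and C6 bears a hydroxyl group made of O5 and the former H7 beside its amino group.

Barriers from the minimum at the reactant end of the path, in electronic energy, in the gas phase, on geometries optimised at B3LYP-D3(BJ)/def2-SVP. -1.2 kcal/mol: by so much this step's barrier moves from M06-2X/def2-TZVP, 87.8 kcal/mol, to ωB97M-V/def2-TZVP, 86.6 kcal/mol. In its class, 95 steps computed alike, the same change comes to -0.4 kcal/mol in the median and to between -1.8 kcal/mol and +0.6 kcal/mol in eight of ten: this step lies inside that span. Between M06-2X/def2-TZVP and ωB97M-V/def2-TZVP the class's median move is small, -0.4 kcal/mol: on a next step of this class computed alike it is the allowance that counts: 1.4 kcal/mol around the barrier at M06-2X/def2-TZVP with the median added, as in eight of ten or more of these steps. This step's own sum, 87.4 kcal/mol, misses its barrier at ωB97M-V/def2-TZVP by 0.8 kcal/mol: within the allowance; taken as it is, the barrier at M06-2X/def2-TZVP misses that at ωB97M-V/def2-TZVP by 1.2 kcal/mol; this step is itself among the 95 steps counted.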